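The bonds to be made and broken stand in `Fc1cc(F)cc([C:1]2=[CH:3][CH2:5][CH:7]=[CH:9][CH2:4]2)c1>>Fc1cc(F)cc(-[c:1]2[cH:3][cH:5][cH:7][cH:9][cH:4]2)c1.[H][H]`: H5-H4 forms, H5-C5 breaks and C4-H4 breaks. The step drawn here, read from left to right, is a loss of dihydrogen from a cyclohexa-1,4-diene to an arene. The reactant is a six-membered carbon ring, running C1, C3, C5, C7, C9, C4 and back to C1, with double bonds drawn between C1 and C3 and between C7 and C9. C5 and C4 are its two saturated ring carbons, and they stand across the ring from each other. Each bears two hydrogens: H5 is one of the pair on C5, and H4 is one of the pair on C4. C3, C7 and C9 bear one hydrogen each. C1, the ring neighbour of C4, carries a phenyl group with two fluorines, meta to each other. What is new in the product `Fc1cc(F)cc(-[c:1]2[cH:3][cH:5][cH:7][cH:9][cH:4]2)c1` is a benzene ring: C5 and C4 now bear one hydrogen each, C5-C3, C5-C7, C1-C4 and C4-C9 gain double-bond character, and C3-C1 and C9-C7 become bonds of that ring. H5 and H4 leave as dihydrogen. Counted from the reactant at its lowest located minimum: electronic energies, gas phase, geometries from B3LYP-D3(BJ)/def2-SVP throughout. The barrier of this step: 46.3 kcal/mol at B3LYP-D3(BJ)/def2-SVP; 46.5 kcal/mol at B3LYP-D3(BJ)/def2-TZVP; the move, +0.2 kcal/mol. Of its class 100 steps are computed alike: for them that move has a median of +0.4 kcal/mol, and eight of ten lie between +0.2 kcal/mol and +0.6 kcal/mol: this step lies at the lower edge of that span. The barrier at B3LYP-D3(BJ)/def2-SVP with the class's median added came within 0.2 kcal/mol of the barrier at B3LYP-D3(BJ)/def2-TZVP in eight of ten or more of these steps: allow for as much on a next step of the class. For this step the sum of 46.3 kcal/mol and the median is 46.7 kcal/mol; the barrier at B3LYP-D3(BJ)/def2-TZVP is 46.5 kcal/mol, 0.2 kcal/mol away, within the allowance; without the median the distance is 0.2 kcal/mol. The 100 steps counted include this step.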